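`[N-:1]=[N+:7]=[O:9].COC(OC)[CH:8]=[C:4](C)C>>COC(OC)[C@H:8]1[O:9][N:7]=[N:1][C:4]1(C)C`

`[N-:1]=[N+:7]=[O:9].CC(C)(C)O[CH:8]=[C:4](C)C>>CC(C)(C)O[C@@H:8]1[O:9][N:7]=[N:1][C:4]1(C)C`

Taken from left to right as drawn, each of the two reactions is a 1,3-dipolar cycloaddition of nitrous oxide to an alkene.

Both reactions share the left-hand partner, nitrous oxide, with its chain N1, N7, O9, and both alkenes carry two methyl groups on C4. In each reaction the left-hand side is two separate molecules, and the right-hand side is one molecule with a five-membered ring made up of C8, O9, N7, N1 and C4. The new bonds are the same in the two members: O9-C8 forms and N1-C4 forms. C8-C4 drops to a single bond, and O9-N7 drops to a single bond. The formal charges on N1 and N7 of the left-hand side are gone on the right-hand side. One group is changed, the group on C8. In the dimethoxymethyl member, C8 is bonded to a carbon that bears two methoxy groups; in the tert-butoxy member, C8 is bonded to an oxygen that bears a tert-butyl group. On both sides of each reaction the group stands directly on C8, an atom whose bonds change. On the right-hand side, C8 is a ring atom bonded to O9 and C4, and the group stands on it outside the ring.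

Reaction energies are ranked with their signs, the more negative being the lower, and not ranked at 1.0 kcal/mol or less apart; structures are not part of the comparison: reactants and products are those of B3LYP-D3(BJ)/def2-SVP, and so are the harmonic frequencies; a reaction energy is, for both members, the difference between the separate, relaxed molecules of the two sides, left-hand side subtracted from right-hand side; what is compared throughout is the reaction energy at B3LYP-D3(BJ)/def2-SVP in the gas phase; each free energy is that of ideal gases at 1 atm and 298.15 K; two molecules end as one in both reactions: translation and rotation are given up for vibration, a loss of entropy that the free energy counts and the electronic energy does not.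

In electronic energy the reaction energy of the dimethoxymethyl member is -10.9 kcal/mol and that of the tert-butoxy member -12.8 kcal/mol: the tert-butoxy member is lower in reaction energy by 1.9 kcal/mol.

In free energy, 4.8 kcal/mol is computed as the reaction energy of the dimethoxymethyl member, 2.5 kcal/mol as that of the tert-butoxy member; the two differ by 2.3 kcal/mol, with the tert-butoxy member the lower.

On paper, the tert-butoxy member's reaction forwards and the dimethoxymethyl member's backwards add up to an exchange, whose energy is the tert-butoxy member's reaction energy less the dimethoxymethyl member's.

The shifts from electronic energy to free energy are +15.7 kcal/mol (the dimethoxymethyl member) and +15.3 kcal/mol (the tert-butoxy member); the difference between the two changes by 0.4 kcal/mol, from -1.9 kcal/mol to -2.3 kcal/mol.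

Within the class (242 counted pairs from 211 reactions), a pair's difference changes by a median of 0.4 kcal/mol, against 14.5 kcal/mol for a reaction energy alone, both as sizes; in eight pairs out of ten the change is 0.9 kcal/mol or less; 177 pairs can be ranked in electronic energy, and in free energy the ranking is unchanged in 162, reversed in none and lost, as too close, in 15; this pair is one of the pairs counted for the class.

Looking ahead to the next pair of this class, take the difference as it stands in electronic energy and use that value in free energy: eight pairs out of ten stay within 0.9 kcal/mol; the ranking is kept in 162 of 177 ranked pairs; one reaction energy alone shifts by 14.5 kcal/mol in the median, at least double the 0.4 kcal/mol of a difference; agreement between the two settings is counted; the accuracy of the harmonic treatment is a separate matter.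

The rule, applied to this pair, misses by 0.4 kcal/mol, within the 0.9 kcal/mol allowed; the tert-butoxy member stays the lower member, in electronic energy and in free energy.

How often such an estimate holds was counted on some computed cases of the class; for further cases it may hold less often.

On the same geometries ωB97M-V/def2-TZVP gives electronic reaction energies of -16.0 kcal/mol for the dimethoxymethyl member and -18.6 kcal/mol for the tert-butoxy member. In free energy that makes -3.3 kcal/mol for the tert-butoxy member, so the sign there depends on the level.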